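Start with what is drawn in `C[CH2:9][C:3][N:1](C)C>>C/[CH:9]=[CH:3]/[N:1](C)C`. C3 carries a dimethylamino group through N1, has one further bond, to C9, and bears no hydrogen. Its neighbour C9 carries a methyl group and two hydrogens, one of them H9. On the right-hand side, the former H9 stands on C3, and a double bond joins C9 and C3, with the methyl group still on C9 and the dimethylamino group still on C3.

As drawn, from left to right, this step is a 1,2-shift of hydrogen in a singlet carbene.

What must change? H9-C3 forms, H9-C9 breaks, and C9-C3 rises to a double bond. The drawing names these bonds and stops there: how high is the saddle point between the two sides, and how far apart in energy do those sides lie? A sceptic also asks to which level any answer belongs. The saddle point and the minima on both sides were optimised at B3LYP-D3(BJ)/def2-SVP, and each further level here is a single point on those geometries.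

Unless something else is named, an energy here is an electronic energy at B3LYP-D3(BJ)/def2-SVP in the gas phase, and a barrier is counted from the reactant at its lowest located minimum.

So, how high? The calculation finds a barrier of 28.2 kcal/mol in electronic energy above the reactant at its lowest located minimum at B3LYP-D3(BJ)/def2-SVP in the gas phase. And between the two sides? For those there is a reaction energy in electronic energy between the separate, relaxed molecules of the two sides at B3LYP-D3(BJ)/def2-SVP in the gas phase that comes to -35.1 kcal/mol.

What do the single points say? For the saddle point, the first of them yields a barrier of 30.7 kcal/mol in electronic energy above the reactant at its lowest located minimum at B3LYP/6-31G(d)//B3LYP-D3(BJ)/def2-SVP in the gas phase. For the two sides, it yields a reaction energy in electronic energy between the separate, relaxed molecules of the two sides at B3LYP/6-31G(d)//B3LYP-D3(BJ)/def2-SVP in the gas phase that comes to -34.5 kcal/mol. How large is the shift? Set against B3LYP-D3(BJ)/def2-SVP, B3LYP/6-31G(d)//B3LYP-D3(BJ)/def2-SVP raises the barrier, counted from the reactant at its lowest located minimum, by 2.5 kcal/mol, both in electronic energy in the gas phase.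

One more single point remains to be asked. It brings a barrier of 30.4 kcal/mol in electronic energy above the reactant at its lowest located minimum at M06-2X/6-311+G(d,p)//B3LYP-D3(BJ)/def2-SVP in the gas phase. For the two sides, there stands a reaction energy in electronic energy between the separate, relaxed molecules of the two sides at M06-2X/6-311+G(d,p)//B3LYP-D3(BJ)/def2-SVP in the gas phase that comes to -32.3 kcal/mol. And the shift here? Set against B3LYP-D3(BJ)/def2-SVP, M06-2X/6-311+G(d,p)//B3LYP-D3(BJ)/def2-SVP raises the barrier, counted from the reactant at its lowest located minimum, by 2.2 kcal/mol, both in electronic energy in the gas phase.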